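Start with what is drawn. The molecule `OC[C:9]([CH2:1][CH2:7][CH:3]=[CH2:5])=[CH2:6]` is an open chain with a terminal double bond at each end of a two-carbon tether. One alkene is C3 with its methylene end C5, and C3 bears only a hydrogen besides its chain neighbour C7. The other alkene is C9 with its methylene end C6, and C9 carries the hydroxymethyl group as well as the chain carbon C1. Between the two alkenes lies the single bond C7-C1. The hydroxyl oxygen is one carbon removed from C9 and takes no part in the bond changes.

The rearrangement is written as `OC[C:9]([CH2:1][CH2:7][CH:3]=[CH2:5])=[CH2:6]>>OC[C:9](=[CH2:1])[CH2:6][CH2:5][CH:3]=[CH2:7]`. The bond C5-C6 forms between the two methylene ends. The bond C7-C1 breaks in the middle of the tether. C3-C7 rises to a double bond, and so does C1-C9. C5-C3 drops to a single bond, and so does C9-C6. The product `C=CCCC(=C)CO` is the same compound as the starting material, with the atoms in exchanged roles. At the transition state the reacting atoms form a ring of six, in the boat shape.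

What would one expect from this alone? The forecaster reasoned that a reaction with identical starting material and product should have its transition state in the middle of the path. It reasoned that the hydroxymethyl group on C9 would do little to bias either of the two single bonds, so the breaking and the making were expected to run side by side. The forecaster thought that one single bond traded for another in one passage should mean a path in one stage. For the barrier the forecaster argued that the boat should cost clearly more than the chair, and it guessed a value on that footing.

Now the path itself. On conventions, what follows is electronic energy at B3LYP-D3(BJ)/def2-SVP in the gas phase wherever nothing else is named, with each barrier counted from the minimum at the reactant end of the path, and bond orders are Wiberg bond orders in the IAO basis. Look at the two methylene ends and at the tether bond where the bond changes open: at 1% of the stretch of the path in which the bonds change the electronic energy at B3LYP-D3(BJ)/def2-SVP in the gas phase is 15.6 kcal/mol above the minimum at the reactant end of the path, with C5-C6 at 2.66 Å (bond order 0.04), C7-C1 at 1.62 Å (0.93). The next thing to ask is where the top of the hill stands. The calculation answers that the transition state lies at 51% of the stretch of the path in which the bonds change. On this location, the blind forecast that the transition state would be central holds: judged by how far the bond changes have come, the transition state is central.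

At the top, the climb comes out as a barrier in electronic energy above the minimum at the reactant end of the path at B3LYP-D3(BJ)/def2-SVP in the gas phase that comes to 38.0 kcal/mol. A second energy on the same geometry yields a barrier in electronic energy above the minimum at the reactant end of the path at ωB97M-V/def2-TZVP//B3LYP-D3(BJ)/def2-SVP in the gas phase that comes to 43.8 kcal/mol. The blind forecast of 40.0 kcal/mol for the barrier in electronic energy above the minimum at the reactant end of the path at B3LYP-D3(BJ)/def2-SVP in the gas phase was 2.0 kcal/mol too high, which counts as a hit.

What of the sequence of the two single bonds? In the computed path C7-C1 reaches half of its change at 47% of the stretch of the path in which the bonds change, and C5-C6 reaches half of its change at 54% of that stretch. Turning to the sequence: the blind forecast that the two bonds would change together along the path has the numbers leaning against it: they put the breaking of C7-C1 ahead of the forming of C5-C6, though not by enough on every measure for a firm call.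

Then look at the same two contacts near the product end, where at 96% of the stretch of the path in which the bonds change the electronic energy at B3LYP-D3(BJ)/def2-SVP in the gas phase is 17.5 kcal/mol above the minimum at the reactant end of the path, with C5-C6 at 1.66 Å (bond order 0.91), C7-C1 at 2.59 Å (0.05). As for the number of stages, the blind forecast that the path would run in one stage holds: the path runs in one stage.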